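`C/[C:3](=[CH:2]/[C:1](c1ccco1)=[O:5])[O:7][CH:8]=O>>C[C:3](/[CH:2]=[C:1](/c1ccco1)[O:5][CH:8]=O)=[O:7]`

`COC[C:1](=[O:5])/[CH:2]=[C:3](/C)[O:7][CH:8]=O>>COC/[C:1]([O:5][CH:8]=O)=[CH:2]/[C:3](C)=[O:7]`

Read from left to right, both reactions drawn here are of one class: each is a 1,5-shift of an acyl group between the two oxygens of an enol ester of a 1,3-dicarbonyl compound.

Same in both: the reacting frame. C1 is a ketone carbon with its oxygen O5, and it is bonded to C2, which is double-bonded to C3. C3 carries a methyl group and the enol oxygen O7, and O7 is bonded to C8, the carbon of a formyl group. Each reactant is an enol formate.

Bond changes, the same for both: O5-C8 forms and O7-C8 breaks. Along the chain between the two oxygens, C1-C2 rises to a double bond, C3-O7 rises to a double bond, O5-C1 drops to a single bond and C2-C3 drops to a single bond.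

The one group that differs is the one on C1. In the 2-furyl member it is a five-membered furan ring with one ring oxygen, joined through the ring carbon beside that oxygen. In the methoxymethyl member it is a methylene carbon carrying a methoxy group. Either group is bonded directly to C1, the atom next to O5, and O5 is the atom that takes up C8.

Products: O5 carries the formyl group, C1 is an enol carbon bearing the varied group, and C2 bears an acetyl group made up of C3, O7 and the methyl group.

Every barrier below is an electronic energy in the gas phase; a gap is called only where it is larger than 1.0 kcal/mol; the two barriers have the same kind of zero: the reactant at its lowest located minimum; one set of geometries, from B3LYP-D3(BJ)/def2-SVP, serves both levels.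

At M06-2X/def2-TZVP the calculation gives 13.6 kcal/mol for the 2-furyl member and 14.7 kcal/mol for the methoxymethyl member: the 2-furyl member has the lower barrier, by 1.1 kcal/mol.

For the 2-furyl member the barrier at ωB97M-V/def2-TZVP is 12.1 kcal/mol, for the methoxymethyl member it is 12.8 kcal/mol, a gap of 0.7 kcal/mol: too close to call.

The 2-furyl member's barrier moves by -1.5 kcal/mol from M06-2X/def2-TZVP to ωB97M-V/def2-TZVP, the methoxymethyl member's by -1.9 kcal/mol; taken as the methoxymethyl member's barrier less the 2-furyl member's, the gap is +1.1 kcal/mol at M06-2X/def2-TZVP and +0.7 kcal/mol at ωB97M-V/def2-TZVP, a move of 0.4 kcal/mol.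

Across 311 counted pairs of 235 reactions in this class, the same change of level moves a barrier by 2.3 kcal/mol in the median and a pair's gap by 0.2 kcal/mol, sizes without sign; eight of ten gaps move by 0.4 kcal/mol or less; counted over the 170 pairs whose gap is called at M06-2X/def2-TZVP: the same order at ωB97M-V/def2-TZVP in 158, the other order in none, too close to call in 12; this pair is among those counted.

Turning to a further pair of the class, the gap at ωB97M-V/def2-TZVP is estimated as the gap at M06-2X/def2-TZVP, plus or minus 0.4 kcal/mol in eight cases of ten; against a gap's 0.2 kcal/mol, a barrier's own median move is 2.3 kcal/mol: twice as much or more; how true either level is lies outside these numbers.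

This pair's own move of the gap, 0.4 kcal/mol, lies within the 0.4 kcal/mol that covers eight cases of ten; the order of the two is called at M06-2X/def2-TZVP and too close to call at ωB97M-V/def2-TZVP.

How often such an estimate holds was counted on some computed cases of the class; for further cases it may hold less often.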